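`COC(=O)C[N+:9](=[CH2:4])[O-:2].NC(=O)[CH:6]=[CH2:5]`

Let us draw the ring in which everything happens: C4, C5, C6, O2 and N9, five atoms, closed at the transition state in the exo shape, with the amide carbonyl group s-cis to the reacting C5-C6 double bond. Three of them come from one partner, `COC(=O)C[N+:9](=[CH2:4])[O-:2]`, where N9 carries a formal positive charge, is doubly bonded to the methylene carbon C4 and singly bonded to O2, which carries the formal negative charge. N9 also holds the methylene group that bears the methyl ester. The other two atoms come from `NC(=O)[CH:6]=[CH2:5]`, where C5 is the terminal methylene carbon of the alkene and C6 carries the primary amide group.

The product is `COC(=O)C[N:9]1[CH2:4][CH2:5][C@@H:6](C(N)=O)[O:2]1`, a saturated ring of five atoms as drawn. Reading the two sides against each other, C4-C5 forms and O2-C6 forms. C4-N9 drops to a single bond, and C5-C6 drops to a single bond. The amide ends up on the carbon next to the ring oxygen.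

So we write our questions on the board. How high is the climb? Where on the path does the transition state lie? How long are the two new bonds at the points we can look at, and what do their bond orders say there? Does the path have any stop on the way?

Two conventions, then we walk. For the bonding, by bond order is meant the Wiberg bond order in the IAO basis, by charge the IAO charge. For the energies, energies are given in electronic energy at B3LYP-D3(BJ)/def2-SVP in the gas phase, unless something else is named, and a barrier is counted from the complex of the two partners.

We start near the reactant end and look at the two gaps across which the partners face each other, carbon to carbon and oxygen to carbon: at 25% of the stretch of the path in which the bonds change the electronic energy at B3LYP-D3(BJ)/def2-SVP in the gas phase is 6.6 kcal/mol above the complex of the two partners, with C4-C5 at 2.34 Å (bond order 0.21), O2-C6 at 2.40 Å (0.14).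

Next we look for the top. In the calculation, the transition state comes at 42% of the stretch of the path in which the bonds change, and judged by how far the bond changes have come, the transition state is early. At that place the computed path has a barrier in electronic energy above the complex of the two partners at B3LYP-D3(BJ)/def2-SVP in the gas phase that comes to 8.6 kcal/mol. Energies recomputed on the same geometries yield a barrier in electronic energy above the complex of the two partners at ωB97M-V/def2-TZVP//B3LYP-D3(BJ)/def2-SVP in the gas phase that comes to 11.9 kcal/mol.

Now the two new bonds, each taken by its own midpoint. For the carbon-carbon bond, C4-C5 is half changed at 46% of the stretch of the path in which the bonds change. For the oxygen-carbon bond, O2-C6 is half changed at 61% of that stretch.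

Is there a stop anywhere between the partners and the ring? As the profile comes out, the path has a single stage.

What remains is the product end, where we look at the same two distances in the closed ring and at the energy: at 99% of the stretch of the path in which the bonds change the electronic energy at B3LYP-D3(BJ)/def2-SVP in the gas phase is 20.0 kcal/mol below the complex of the two partners, with C4-C5 at 1.55 Å (bond order 0.97), O2-C6 at 1.59 Å (0.85).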